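Question: how high is the barrier for methyl transfer in `C[S-:2].C[S+:3](C)[CH3:6]>>C[S:2][CH3:6].C[S:3]C`, and what does the transition state look like?

A forecaster who saw only the drawn structures could see which atoms are bonded, where the formal charges sit and which bonds change. It could also see the level and the medium of the calculation to come. It could see no energy, no length and no bond order. In the drawing a negatively charged sulfur, S2, meets a positively charged sulfur, S3, that carries three methyl groups, one of them C6. S2-C6 forms and C6-S3 breaks, and both products are drawn as the same neutral molecule, `CSC`. To fix the names, partner A is `C[S-:2]`, which bears S2, and partner B is `C[S+:3](C)[CH3:6]`, which bears S3 and C6.

The forecaster mistakenly reasoned that two identical products should make the transfer thermoneutral, a rule that holds for products identical to the reactants, not merely to each other. From that mistaken premise it reasoned that the transition state would have to be symmetric, with both changing bonds of equal length, and that its position would be central, though nothing forces symmetry here, as the nucleophile and the leaving group differ. For the barrier, the forecaster argued that counting from the complex of the two ions should leave only the intrinsic cost of passing a methyl group from one sulfur to another. It thought that a soft nucleophile and a soft leaving group should keep that cost in a middling range, and it committed to one value inside that range. For the geometry, the forecaster assumed an ordinary carbon-sulfur single bond as the starting length. It expected both partial bonds to be stretched by the same fraction, and it guessed one common length for S2-C6 and C6-S3.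

Now the calculation, beginning with the geometry at the saddle point. The optimised structure has an angle S2-C6-S3 of 178° at the transition state and a single imaginary frequency of 496i cm-1. The bond to the incoming sulfur comes out as S2-C6 at 2.57 Å at the transition state. On this length, the forecast of 2.30 Å for S2-C6 came out 0.27 Å too short. The bond to the departing sulfur starts as C6-S3 at 1.81 Å at the reactant end of the path, and at the top of the path the computed structure shows C6-S3 at 2.22 Å at the transition state. The forecast of 2.30 Å for C6-S3 came out 0.08 Å too long, which counts as a hit.

How far have the two bonds come at that point? A convention is needed here: the charges are IAO charges and the bond orders are of Wiberg's kind, in the IAO basis, at B3LYP-D3(BJ)/ma-def2-SVP (with p functions on hydrogen). By that count, S2-C6 has covered 37% of the way to its product bond order at the transition state, and C6-S3 has covered 45% of the way to its product bond order. As a single figure for the pair, the two forming and breaking bonds have made 41% of their change in bond order on average. Regarding the position of the saddle point along the path: the blind forecast that the transition state would be central holds: the saddle point is central.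

What remains is the energy. The convention for it is this: the level is ωB97M-V/def2-TZVP//B3LYP-D3(BJ)/ma-def2-SVP (with p functions on hydrogen) in a conductor-like polarizable continuum model of acetonitrile and the energies are given in electronic energy, unless something else is named; a barrier is counted from the complex of the two partners; the geometries were optimised in that medium too. Between the two ends, the path shows a -25.9 kcal/mol reaction energy in electronic energy between the minima at the two ends of the path at ωB97M-V/def2-TZVP//B3LYP-D3(BJ)/ma-def2-SVP (with p functions on hydrogen) in a conductor-like polarizable continuum model of acetonitrile. At this level and between these minima the transfer is downhill, so the guess that it would be thermoneutral does not hold. A second starting point and the level of the geometry yield a barrier of 8.6 kcal/mol in electronic energy above the separated molecules at B3LYP-D3(BJ)/ma-def2-SVP (with p functions on hydrogen) in a conductor-like polarizable continuum model of acetonitrile. That level also allows a split of the energy between the partners: the electronic distortion energy of partner A at B3LYP-D3(BJ)/ma-def2-SVP (with p functions on hydrogen) in a conductor-like polarizable continuum model of acetonitrile, 0.1 kcal/mol, is smaller than that of partner B, 20.0 kcal/mol. Against this stands an electronic interaction energy of -11.4 kcal/mol between the two distorted partners at the transition state at B3LYP-D3(BJ)/ma-def2-SVP (with p functions on hydrogen) in a conductor-like polarizable continuum model of acetonitrile. The answer to the question itself is a barrier of 20.3 kcal/mol in electronic energy above the complex of the two partners at ωB97M-V/def2-TZVP//B3LYP-D3(BJ)/ma-def2-SVP (with p functions on hydrogen) in a conductor-like polarizable continuum model of acetonitrile. For the height of the climb, the blind forecast of 17.0 kcal/mol for the barrier in electronic energy above the complex of the two partners at ωB97M-V/def2-TZVP//B3LYP-D3(BJ)/ma-def2-SVP (with p functions on hydrogen) in a conductor-like polarizable continuum model of acetonitrile came out 3.3 kcal/mol too low.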